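Notes to self: one step, one saddle point, several barriers. On the left stands `COCc1ccc[n:6]c1`, a pyridine ring whose nitrogen, N6, carries no substituent; the methoxymethyl group sits on a ring carbon meta to N6. Its partner is `COC(=O)[CH2:9][Cl:5]`, a methyl ester. Its methylene carbon, C9, is bonded to both Cl5 and the ester carbonyl carbon, so the ester group stands right next to the carbon that reacts. Written out with labels, the step is `COCc1ccc[n:6]c1.COC(=O)[CH2:9][Cl:5]>>COCc1ccc[n+:6]([CH2:9]C(=O)OC)c1.[Cl-:5]`. The step drawn here, read from left to right, is a Menshutkin-type alkylation of an azine at nitrogen by an alkyl halide. N6-C9 forms and C9-Cl5 breaks in the same step, so two neutral partners become a cation with a formal positive charge on N6 and a chloride anion.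

From the structures alone, the forecaster reasoned that the methoxymethyl group should weaken N6 as a nucleophile only slightly. It reasoned that the ester group should activate C9 toward backside attack. It judged chloride a reasonably good leaving group. The forecaster expected the polar continuum to stabilise the developing ions. It expected a barrier below that of a plain alkyl chloride. The forecaster also expected the products to lie below the reactants in electronic energy, and it reasoned that a well-stabilised chloride should help with that.

Now the energies, with the convention fixed once: barriers are counted from the separated molecules; unless something else is named they are given in electronic energy, in a conductor-like polarizable continuum model of acetonitrile, at ωB97M-V/def2-TZVP//B3LYP-D3(BJ)/ma-def2-SVP (with p functions on hydrogen); the geometries were optimised in that medium too. For this saddle point the calculation has a barrier of 16.1 kcal/mol in electronic energy above the separated molecules at ωB97M-V/def2-TZVP//B3LYP-D3(BJ)/ma-def2-SVP (with p functions on hydrogen) in a conductor-like polarizable continuum model of acetonitrile. As for the height of the saddle point, the blind forecast of 21.0 kcal/mol for the barrier in electronic energy above the separated molecules at ωB97M-V/def2-TZVP//B3LYP-D3(BJ)/ma-def2-SVP (with p functions on hydrogen) in a conductor-like polarizable continuum model of acetonitrile was 4.9 kcal/mol too high.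

Next, the kind of energy, one term at a time. With zero-point energy included, the step has a barrier of 16.7 kcal/mol in electronic energy with zero-point energy above the separated molecules at ωB97M-V/def2-TZVP//B3LYP-D3(BJ)/ma-def2-SVP (with p functions on hydrogen) in a conductor-like polarizable continuum model of acetonitrile. Enthalpy comes next, with a barrier of 16.9 kcal/mol in enthalpy above the separated molecules at ωB97M-V/def2-TZVP//B3LYP-D3(BJ)/ma-def2-SVP (with p functions on hydrogen) in a conductor-like polarizable continuum model of acetonitrile. The free energy of activation is the free-energy difference between the saddle point and the separated starting molecules. In its plain harmonic form, the calculation arrives at a barrier of 27.9 kcal/mol in free energy (harmonic, 1 atm) above the separated molecules at ωB97M-V/def2-TZVP//B3LYP-D3(BJ)/ma-def2-SVP (with p functions on hydrogen) in a conductor-like polarizable continuum model of acetonitrile. Treating the low modes after Grimme brings a barrier of 29.5 kcal/mol in free energy (low modes after Grimme, 1 atm) above the separated molecules at ωB97M-V/def2-TZVP//B3LYP-D3(BJ)/ma-def2-SVP (with p functions on hydrogen) in a conductor-like polarizable continuum model of acetonitrile. The other standard state gives a barrier of 26.0 kcal/mol in free energy (harmonic, 1 M) above the separated molecules at ωB97M-V/def2-TZVP//B3LYP-D3(BJ)/ma-def2-SVP (with p functions on hydrogen) in a conductor-like polarizable continuum model of acetonitrile and, with the Grimme treatment, a barrier of 27.6 kcal/mol in free energy (low modes after Grimme, 1 M) above the separated molecules at ωB97M-V/def2-TZVP//B3LYP-D3(BJ)/ma-def2-SVP (with p functions on hydrogen) in a conductor-like polarizable continuum model of acetonitrile. The same steps can be traced on the geometry's own level. There, going from electronic energy to free energy (harmonic, 1 atm) at B3LYP-D3(BJ)/ma-def2-SVP (with p functions on hydrogen) in a conductor-like polarizable continuum model of acetonitrile raises the barrier, counted from the separated molecules, by 11.8 kcal/mol. Likewise, going from electronic energy to free energy (low modes after Grimme, 1 atm) at B3LYP-D3(BJ)/ma-def2-SVP (with p functions on hydrogen) in a conductor-like polarizable continuum model of acetonitrile raises the barrier, counted from the separated molecules, by 13.4 kcal/mol.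

Now keep the geometries and change the functional and basis set. On the geometries optimised at B3LYP-D3(BJ)/ma-def2-SVP (with p functions on hydrogen), the saddle point's and those of the minima on both sides, the barrier in electronic energy above the separated molecules in a conductor-like polarizable continuum model of acetonitrile comes to 8.0 kcal/mol at B3LYP-D3(BJ)/ma-def2-SVP (with p functions on hydrogen), 10.5 kcal/mol at B3LYP-D3(BJ)/def2-TZVP, 17.2 kcal/mol at M06-2X/def2-TZVP, 16.8 kcal/mol at ωB97X-D/def2-TZVP and 16.1 kcal/mol at ωB97M-V/def2-TZVP.

Last, the medium. Going from the gas phase to a conductor-like polarizable continuum model of acetonitrile at B3LYP-D3(BJ)/ma-def2-SVP (with p functions on hydrogen), both on the geometries optimised in a conductor-like polarizable continuum model of acetonitrile, in electronic energy, lowers the barrier, counted from the separated molecules, by 5.5 kcal/mol. For a second continuum, going from the gas phase to a conductor-like polarizable continuum model of dichloromethane at B3LYP-D3(BJ)/ma-def2-SVP (with p functions on hydrogen), both on the geometries optimised in a conductor-like polarizable continuum model of acetonitrile, in electronic energy, lowers the barrier, counted from the separated molecules, by 4.9 kcal/mol. For a third, going from the gas phase to a conductor-like polarizable continuum model of water at B3LYP-D3(BJ)/ma-def2-SVP (with p functions on hydrogen), both on the geometries optimised in a conductor-like polarizable continuum model of acetonitrile, in electronic energy, lowers the barrier, counted from the separated molecules, by 5.7 kcal/mol.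

That leaves where the step leads. The path ends on a reaction energy of -14.3 kcal/mol in electronic energy between the minima at the two ends of the path at ωB97M-V/def2-TZVP//B3LYP-D3(BJ)/ma-def2-SVP (with p functions on hydrogen) in a conductor-like polarizable continuum model of acetonitrile. The geometry's level gives a reaction energy of -22.9 kcal/mol in electronic energy between the minima at the two ends of the path at B3LYP-D3(BJ)/ma-def2-SVP (with p functions on hydrogen) in a conductor-like polarizable continuum model of acetonitrile. The separate molecules come to a reaction energy of -11.8 kcal/mol in electronic energy between the separate, relaxed molecules of the two sides at ωB97M-V/def2-TZVP//B3LYP-D3(BJ)/ma-def2-SVP (with p functions on hydrogen) in a conductor-like polarizable continuum model of acetonitrile. The blind forecast of -10.0 kcal/mol for the reaction energy in electronic energy between the separate, relaxed molecules of the two sides at ωB97M-V/def2-TZVP//B3LYP-D3(BJ)/ma-def2-SVP (with p functions on hydrogen) in a conductor-like polarizable continuum model of acetonitrile was 1.8 kcal/mol too high, which counts as a hit.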